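Which bonds are made and broken in `C/[N:6]=[C:3](c1ccncc1)/[CH:5]=[C:9](/C)[O:4][C:1](C)=O>>C[N:6](/[C:3](c1ccncc1)=[CH:5]\[C:9](C)=[O:4])[C:1](C)=O`, and between which atoms?

N6-C1 has to be made and O4-C1 has to be broken, and four further bonds between the labelled atoms change their order in the same step. As drawn, from left to right, this step is a 1,5-shift of an acyl group from oxygen to nitrogen.

The reactant is a single neutral molecule with no formal charge on any atom. Its reacting atoms form an open chain of five: O4, C9, C5, C3, N6. At one end stands N6, an imine nitrogen with two neighbours: a methyl group and C3, to which it is double-bonded. C3 carries a pyridine ring, joined through the ring carbon opposite the ring nitrogen, and has a single bond to C5. C5 carries one hydrogen and is double-bonded to C9. C9 carries a methyl group and O4. At the other end stands O4, the oxygen of an enol ester, which joins C9 to C1. C1 is the carbonyl carbon of an acetyl group.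

N6-C1 forms, and O4-C1 breaks. The acetyl group stays whole: C1 keeps its methyl group and its carbonyl oxygen. Along the chain, N6-C3 drops to a single bond and C3-C5 rises to a double bond. C5-C9 drops to a single bond and C9-O4 rises to a double bond. The pyridine ring, the methyl groups on N6 and C9 and the hydrogen on C5 stay where they are drawn.

New in the product `C[C:9](=[O:4])/[CH:5]=[C:3](/c1ccncc1)[N:6](C)[C:1](C)=O` are an amide at N6, which now bears the methyl group, C3 and the acetyl group, a double bond between C3 and C5, and a ketone at C9, whose O4 bears no other atom.

Counted from the reactant at its lowest located minimum; in this class one molecule passes through the saddle point; all at B3LYP-D3(BJ)/def2-SVP, geometries and harmonic frequencies too, as an ideal gas at 298.15 K and 1 atm. From electronic to Gibbs free energy a barrier adds three changes: zero-point energy, thermal enthalpy, and entropy times minus the temperature. The barrier goes from 9.0 kcal/mol in electronic energy to 10.3 kcal/mol in free energy: by +1.3 kcal/mol. The entropy term alone comes to +2.1 kcal/mol: a single molecule keeps its translation and nearly all its rotation on the way to the saddle point. 96 reactions counted for the class: a median correction of +2.0 kcal/mol, four in five between +1.2 kcal/mol and +2.5 kcal/mol; here it lies inside that range. For a further reaction of the class: its electronic barrier plus 2.0 kcal/mol, margin 0.8 kcal/mol: enough in at least four of five counted reactions. Here: 11.0 kcal/mol by the sum, 10.3 kcal/mol by the calculation: 0.7 kcal/mol apart, inside the margin.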